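At the reactant end of the path stand two molecules, the selenide `CCC[Se:7]C` and the peracid `C[C:4](=[O:8])[O:5][OH:6]`. The change as drawn is `CCC[Se:7]C.C[C:4](=[O:8])[O:5][OH:6]>>CCC[Se@:7](C)=[O:6].C[C:4]([OH:8])=[O:5]`. The step drawn here, read from left to right, is an oxidation of a selenide to the selenoxide by a peracid.

Se7 carries a propyl group and a methyl group and has no bond to oxygen. In the peracid, C4 bears a methyl group, a double bond to O8 and a single bond to O5; O5 is joined to O6, and O6 carries H6. On the right of the arrow, O6 stands on Se7, the former H6 stands on O8, and O5 has lost its link to O6. Reading the two sides against each other gives the bonds at stake. Two bonds form, Se7-O6 and H6-O8. Two break, O6-H6 and O6-O5. In the drawing, O5-C4 rises to a double bond and C4-O8 drops to a single bond. The structures alone leave open how these changes are spaced along the path, how high the path climbs and where its highest point lies.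

Two conventions apply to what comes next. Charges are IAO charges and bond orders are Wiberg bond orders in the IAO basis. Unless something else is named, barriers are counted from the complex of the two partners and given in electronic energy, in the gas phase, at B3LYP-D3(BJ)/def2-SVP.

The atoms to look at are Se7 and O6, which the new bond joins, and H6 with its two oxygens, O6 and O8. In the calculation, once 1% of the stretch of the path in which the bonds change lies behind, the electronic energy at B3LYP-D3(BJ)/def2-SVP in the gas phase has come to 5.3 kcal/mol above the complex of the two partners; Se7-O6 measures 2.61 Å (bond order 0.11), H6-O8 measures 1.81 Å (0.08), O6-H6 measures 0.99 Å (0.76), O6-O5 measures 1.49 Å (0.87).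

Where does the transition state lie? The transition state lies at 31% of the stretch of the path in which the bonds change. Judged by how far the bond changes have come at the transition state, 22% on average (under 40% early, over 60% late), the transition state is early; the per cent of the stretch says where it lies on the way, which is another measure. Which bonds have come further at that saddle point? At the transition state, O6-O5 is further along than O6-H6, and at the transition state, H6-O8 is less advanced than Se7-O6. How high does the path stand there? The calculation finds a barrier that comes to 8.7 kcal/mol in electronic energy above the complex of the two partners at B3LYP-D3(BJ)/def2-SVP in the gas phase. Beside it stands a barrier that comes to 17.2 kcal/mol in electronic energy above the complex of the two partners at ωB97M-V/def2-TZVP//B3LYP-D3(BJ)/def2-SVP in the gas phase.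

Do the bonds that form and break change together or one after the other? Along the path O6-O5 changes before H6-O8, and along the path Se7-O6 changes before O6-H6. Along the path H6-O8 and O6-H6 change together. The path has a single stage.

Attention now goes to O6-O5, the link between the two peroxide oxygens, and to H6 with O6 and O8. Once 77% of the stretch of the path in which the bonds change lies behind, the electronic energy at B3LYP-D3(BJ)/def2-SVP in the gas phase has come to 1.0 kcal/mol above the complex of the two partners; Se7-O6 measures 1.90 Å (bond order 0.82), H6-O8 measures 1.58 Å (0.22), O6-H6 measures 1.06 Å (0.64), O6-O5 measures 2.21 Å (0.15). The point at 77% of that stretch is not the path's end: its energy stands 42.8 kcal/mol above the minimum at the product end of the path. The calculation gives a reaction energy of -41.8 kcal/mol in electronic energy between the minima at the two ends of the path at B3LYP-D3(BJ)/def2-SVP in the gas phase.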